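The forecaster could see the structures, the bonds that change, the level, the medium and what was asked. It could see no number of the calculation. I start where it started, with the step as drawn: `CO[C:8]([CH:2]=[CH2:5])=[CH2:4].O=C1CC[CH:9]=[C:7]1Br>>CO[C:8]1=[CH:2][CH2:5][C@@H:9]2CCC(=O)[C@:7]2(Br)[CH2:4]1`. As drawn, from left to right, this step is a Diels-Alder reaction. Partner A is `[CH2:5]=[CH:2][C:8](=[CH2:4])OC`, which bears C2, C4, C5 and C8, and partner B is `O=C1CC[CH:9]=[C:7]1Br`, which bears C7 and C9.

I read the structures first. In partner A, C8 carries the methoxy group and stands between C2 and C4. C5 and C4 are the two methylene ends. C5 is double-bonded to C2, and C4 is double-bonded to C8. Partner B is a five-membered ring with a carbonyl group. C7 carries the bromine and sits next to the carbonyl carbon. C9 is joined to C7 by the ring double bond. Two bonds form: C5-C9 and C4-C7. A new six-membered ring closes through C2, C8, C4, C7, C9 and C5. C2-C8 rises to a double bond. C5-C2, C8-C4 and C9-C7 each drop to a single bond. I commit to that reading.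

What would somebody expect from the structures alone? The forecaster reasoned that the methoxy group pushed electron density into partner A and that the carbonyl group pulled density out of partner B. The forecaster concluded that the two partners were well matched. The forecaster thought the pairing of ends less favourable because the methoxy-bearing carbon would stand next to the carbon that attaches to the alpha position. It expected the bromine on C7 to raise the barrier as well. It reasoned that bringing two molecules together should carry an entropic cost.

The forecaster expected C5-C9 to be the shorter contact. It reasoned that the beta carbon C9 was the natural electrophilic site and bore one substituent. It expected C4-C7 to stay the longer contact because C7 carried the bromine beside the carbonyl group and should be the less electrophilic carbon. It judged that both distances would still be far from their final values and that partner A would be only partly distorted. The forecaster concluded that the transition state would be central.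

Now the calculation. The path runs in one stage. The optimised structure of the transition state has C5-C9 at 2.08 Å at the transition state. The forecast of 2.20 Å for C5-C9 proved 0.12 Å too long, which counts as a hit. For the other new bond I take C4-C7 at 2.39 Å. The forecast of 2.42 Å for C4-C7 proved 0.03 Å too long, which counts as a hit. The path closes with C5-C9 at 1.55 Å at the product end of the path and C4-C7 at 1.52 Å.

Next come bond orders. By bond order is meant the Wiberg bond order in the IAO basis, by charge the IAO charge, at B3LYP-D3(BJ)/def2-SVP. The forming bonds show a bond order of 0.45 for C5-C9 at the transition state and a bond order of 0.28 for C4-C7. The drawn double bonds show a bond order of 1.47 for C5-C2, a bond order of 1.45 for C8-C4 and a bond order of 1.38 for C9-C7. The drawn single bond of partner A shows a bond order of 1.30 for C2-C8. How far have the bonds come? C5-C9 has made 46% of its change in bond order, and C4-C7 has made 28% of its change in bond order. The two forming bonds have made 37% of their change in bond order on average. The blind forecast that the transition state would be central does not hold: this is an early transition state.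

Now the energies. The setting, unless another is named: free energy (harmonic, 1 atm), B3LYP-D3(BJ)/def2-TZVP//B3LYP-D3(BJ)/def2-SVP, the gas phase, with a barrier measured from the separated molecules. The path computed for this step runs through the exo saddle point. For the whole step I take a reaction energy that comes to -16.5 kcal/mol between the separate, relaxed molecules of the two sides, in free energy (harmonic, 1 atm) at B3LYP-D3(BJ)/def2-TZVP//B3LYP-D3(BJ)/def2-SVP in the gas phase. What do the two partners pay to reach the transition state? The electronic distortion energy of partner B at B3LYP-D3(BJ)/def2-SVP in the gas phase, 14.4 kcal/mol, is smaller than that of partner A, 21.7 kcal/mol. Opposite that stands an electronic interaction energy of -20.5 kcal/mol between the two distorted partners at the transition state at B3LYP-D3(BJ)/def2-SVP in the gas phase. The electronic profile has a barrier that comes to 15.5 kcal/mol above the separated molecules, in electronic energy at B3LYP-D3(BJ)/def2-SVP in the gas phase. The free-energy profile has a barrier that comes to 35.3 kcal/mol above the separated molecules, in free energy (harmonic, 1 atm) at B3LYP-D3(BJ)/def2-TZVP//B3LYP-D3(BJ)/def2-SVP in the gas phase. The blind forecast of 28.0 kcal/mol for the barrier in free energy (harmonic, 1 atm) above the separated molecules at B3LYP-D3(BJ)/def2-TZVP//B3LYP-D3(BJ)/def2-SVP in the gas phase proved 7.3 kcal/mol too low. This step's reaction energy is better taken from ωB97M-V/def2-TZVP, which on the same geometries gives -25.1 kcal/mol in free energy. On the same geometries ωB97M-V/def2-TZVP puts this step's barrier 3.0 kcal/mol higher than B3LYP-D3(BJ)/def2-TZVP does.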